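Start with `C[C@:8]1(c2ccccn2)[CH2:1][C:3](=O)[O:4]1>>C[C:8](c1ccccn1)=[CH2:1].O=[C:3]=[O:4]` and the groups around the reacting atoms. C8 carries a methyl group and a pyridine ring, attached through the ring carbon next to the ring nitrogen. As drawn, from left to right, this step is a loss of carbon dioxide from a beta-lactone ([2+2] cycloreversion to an alkene).

The lactone ring of the starting molecule has four atoms, and they run C8, C1, C3, O4 and back to C8. C8 is a quaternary stereocentre: its four bonds go to the methyl group, the pyridine ring, C1 and O4. C1 is a plain methylene carbon with two hydrogens, and it links C8 to C3. C3 is the carbonyl carbon of the lactone, with its double-bonded oxygen outside the ring and a single bond to the ring oxygen O4. O4 is bonded to C3 and to C8. The pyridine nitrogen stands two bonds from C8, and neither it nor the methyl group has a bond on the list of changes.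

All four bonds of the ring change in this step. C1-C3 breaks, which parts the methylene carbon from the carbonyl carbon. C8-O4 breaks, which parts the ring oxygen from the carbon bearing the methyl group and the pyridine ring. C1-C8 rises to a double bond, and O4-C3 rises to a double bond.

One molecule on the left becomes two on the right. The first is an alkene with C1 as its terminal methylene end and C8 holding the methyl group and the pyridine ring, and the stereocentre is gone. The second is carbon dioxide, in which C3 holds O4 and the old carbonyl oxygen by two double bonds.

Both barriers count from the reactant at its lowest located minimum, at B3LYP-D3(BJ)/def2-SVP in the gas phase, with geometries and harmonic frequencies of that level; in this class one molecule passes through the saddle point. The energy that vibrations keep at absolute zero, the zero-point energy, differs between starting point and saddle point: that difference is added. A correction of -2.4 kcal/mol leads from 32.5 kcal/mol in electronic energy to 30.1 kcal/mol with zero-point energy. 170 reactions of the class are counted: their median correction is -2.4 kcal/mol, and four of five run from -2.8 kcal/mol to -2.0 kcal/mol. A margin of 0.4 kcal/mol around the electronic barrier less 2.4 kcal/mol took in at least four in five of these reactions: keep it for a further reaction. Here: 32.5 kcal/mol less 2.4 kcal/mol leaves 30.1 kcal/mol, against 30.1 kcal/mol computed: 0.0 kcal/mol apart, inside the margin.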